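Question: how high is the barrier of the step below at four levels of theory on one set of structures, and how far does each level lie from the level of the geometry?

The step is `C=C[N:2]=[N+:7]=[N-:8].CC(C)(C)O[C:1](C)=[CH2:9]>>C=C[N:2]1[N:7]=[N:8][CH2:9][C@:1]1(C)OC(C)(C)C`. N2 carries a vinyl group and is bonded to N7, and N7 is bonded to the terminal N8; N7 bears the formal positive charge and N8 the formal negative one. In the other molecule, C1 carries a methyl group and the oxygen of a tert-butoxy group, and C9 is an unsubstituted methylene end joined to C1 by a double bond. As drawn, from left to right, this step is a 1,3-dipolar cycloaddition of an azide to an alkene. Two bonds form, N2-C1 and N8-C9, and a ring closes through N2, N7, N8, C9 and C1. C1-C9 drops to a single bond, and N2-N7 drops to a single bond. In the product, C1 bears N2, C9, the methyl group and the oxygen, and the vinyl group stays on N2.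

At the saddle point the reacting atoms form a ring of five atoms. This saddle point and the minima on both sides were optimised at B3LYP-D3(BJ)/def2-SVP in the gas phase, and every other level here is a single point on those structures. How high is the barrier at each level, and how far does each single point lie from the level of the optimisation?

For what comes now, energies are given in electronic energy at B3LYP-D3(BJ)/def2-SVP in the gas phase and a barrier is counted from the separated molecules, unless something else is named. The optimisation level itself gives a 12.0 kcal/mol barrier at B3LYP-D3(BJ)/def2-SVP in the gas phase, in electronic energy, above the separated molecules. The next single point keeps the basis set of the optimisation and changes the functional. It gives a 12.4 kcal/mol barrier at PBE0-D3(BJ)/def2-SVP//B3LYP-D3(BJ)/def2-SVP in the gas phase, in electronic energy, above the separated molecules. The two remaining levels each differ from the optimisation in both functional and basis set. The calculation has an 18.3 kcal/mol barrier at M06-2X/6-311+G(d,p)//B3LYP-D3(BJ)/def2-SVP in the gas phase, in electronic energy, above the separated molecules. The last single point comes out at a 19.5 kcal/mol barrier at ωB97M-V/def2-TZVP//B3LYP-D3(BJ)/def2-SVP in the gas phase, in electronic energy, above the separated molecules.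

What separates the two sides of the step? In the same order of levels, the optimisation level has a reaction energy of -27.0 kcal/mol at B3LYP-D3(BJ)/def2-SVP in the gas phase, in electronic energy, between the separate, relaxed molecules of the two sides. Its companion with the shared basis set has a reaction energy of -34.2 kcal/mol at PBE0-D3(BJ)/def2-SVP//B3LYP-D3(BJ)/def2-SVP in the gas phase, in electronic energy, between the separate, relaxed molecules of the two sides. The third level stands at a reaction energy of -30.6 kcal/mol at M06-2X/6-311+G(d,p)//B3LYP-D3(BJ)/def2-SVP in the gas phase, in electronic energy, between the separate, relaxed molecules of the two sides. The fourth level stands at a reaction energy of -29.8 kcal/mol at ωB97M-V/def2-TZVP//B3LYP-D3(BJ)/def2-SVP in the gas phase, in electronic energy, between the separate, relaxed molecules of the two sides.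

Now the shifts of the barrier, again in that order, opening with the level that shares the basis set of the optimisation. Set against B3LYP-D3(BJ)/def2-SVP, PBE0-D3(BJ)/def2-SVP//B3LYP-D3(BJ)/def2-SVP moves the barrier, counted from the separated molecules, by 0.4 kcal/mol: the two values count as about the same; both barriers are in electronic energy in the gas phase. The third level comes next: set against B3LYP-D3(BJ)/def2-SVP, M06-2X/6-311+G(d,p)//B3LYP-D3(BJ)/def2-SVP raises the barrier, counted from the separated molecules, by 6.3 kcal/mol; both barriers are in electronic energy in the gas phase. The answer closes with the fourth level: set against B3LYP-D3(BJ)/def2-SVP, ωB97M-V/def2-TZVP//B3LYP-D3(BJ)/def2-SVP raises the barrier, counted from the separated molecules, by 7.5 kcal/mol; both barriers are in electronic energy in the gas phase.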